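In `C[B:2](C)[C@H:9]1[CH:7]=[CH:3][CH:6]=[C:1]1c1ccccc1F>>C[B:2](C)[C@@H:7]1[CH:9]=[C:1](c2ccccc2F)[CH:6]=[CH:3]1`, B2-C7 forms and B2-C9 breaks.

As drawn, from left to right, this step is a [1,5]-sigmatropic shift of a boryl group around a cyclopentadiene ring.

What is the reactant? It is a cyclopentadiene ring of five carbons: C9, C7, C3, C6 and C1. C9 is the one saturated ring carbon. It bears a hydrogen and the dimethylboryl group through B2, and it is bonded to C7 and C1. The ring double bonds are C7-C3 and C6-C1. C7, C3 and C6 each carry one hydrogen. C1 carries a fluorophenyl group, with the fluorine on the aryl carbon next to the point of attachment.

What sits on boron? B2 holds two methyl groups and one ring carbon, three bonds in all, and the product keeps both methyl groups on it. The molecule is neutral, with no formal charge on any atom as drawn.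

Which ring carbons give up and take up boron? C9 gives up B2 and its ring neighbour C7 takes it up: B2-C9 breaks and B2-C7 forms. C7 and C9 are directly bonded on both sides of the arrow.

What becomes of the ring double bonds? C7-C3 drops to a single bond and C6-C1 drops to a single bond. C9-C1 rises to a double bond and C3-C6 rises to a double bond.

What is new in the product? Its saturated ring carbon is now C7, bearing B2 and a hydrogen, and it is a stereocentre as drawn, as C9 is in the reactant. C9 now bears a hydrogen alone and stands in the ring between C7 and C1, the carbon with the fluorophenyl group.

Both barriers count from the reactant at its lowest located minimum, at B3LYP-D3(BJ)/def2-SVP, with geometries and harmonic frequencies of that level, as an ideal gas at 298.15 K and 1 atm; in this class one molecule passes through the saddle point. The Gibbs free energy of activation is the electronic barrier plus the changes in zero-point energy and thermal enthalpy, plus the entropy term, which is minus the temperature times the change in entropy. A correction of +0.7 kcal/mol leads from 6.0 kcal/mol in electronic energy to 6.7 kcal/mol in free energy. The entropy term alone comes to +1.4 kcal/mol: a single molecule keeps its translation and nearly all its rotation on the way to the saddle point. Four in five of 46 counted reactions of the class show a correction from +0.3 kcal/mol to +1.2 kcal/mol, median +0.8 kcal/mol; here it lies inside that range. A margin of 0.5 kcal/mol around the electronic barrier plus 0.8 kcal/mol took in at least four in five of these reactions: keep it for a further reaction. For this reaction the sum is 6.8 kcal/mol, the computed barrier 6.7 kcal/mol: a gap of 0.1 kcal/mol, inside the margin.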